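Look at the reactant, `C=[C:3]([C:2]#N)/[C:6](O)=[N:4]/C`, and read off what sits around the reacting atoms. C3 is a vinylic carbon: it holds a terminal methylene group by a double bond, it bears the cyano group through C2, and it is joined to C6. C6 holds a hydroxyl group and is doubly bonded to N4, and N4 in turn bears a methyl group. Now look at the product, `C=[C:3]=[C:6](O)[N:4](C)[C:2]#N`. Where has the cyano group gone? It sits on nitrogen. The bond C3-C2 breaks and the bond N4-C2 forms, so the cyano carbon migrates from carbon to nitrogen across C6. What happens to the skeleton it leaves? C6-C3 rises to a double bond, which makes C3 the middle carbon of an allene, and C6-N4 drops to a single bond. You can trace the reacting atoms with a finger: C2, C3, C6, N4. At the saddle point these reacting atoms form a ring of four atoms.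

The saddle point and the minima on both sides of it were optimised at B3LYP-D3(BJ)/def2-SVP in the gas phase; every other level is a single point on those geometries. That leaves you with questions. How high is the barrier for this migration? How does the number move when you change the level? And what does the dispersion term do to it?

You need a convention for the energies, and it is this: barriers are counted from the minimum at the reactant end of the path; unless something else is named they are given in electronic energy, in the gas phase, at B3LYP-D3(BJ)/def2-SVP.

How high, then, is the climb for the cyano shift? In the calculation, the barrier in electronic energy above the minimum at the reactant end of the path in the gas phase, always with the saddle point and the minima on both sides as optimised at B3LYP-D3(BJ)/def2-SVP, comes to 64.5 kcal/mol at B3LYP-D3(BJ)/def2-SVP, 64.5 kcal/mol at B3LYP/def2-SVP, 69.4 kcal/mol at M06-2X/def2-TZVP and 69.0 kcal/mol at ωB97M-V/def2-TZVP.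

Is the allene product paid for as well? At the geometry's own level you find a reaction energy of 30.2 kcal/mol in electronic energy between the minima at the two ends of the path at B3LYP-D3(BJ)/def2-SVP in the gas phase. Take away the dispersion term and you have a reaction energy of 30.0 kcal/mol in electronic energy between the minima at the two ends of the path at B3LYP/def2-SVP//B3LYP-D3(BJ)/def2-SVP in the gas phase. The next level in line yields a reaction energy of 30.0 kcal/mol in electronic energy between the minima at the two ends of the path at M06-2X/def2-TZVP//B3LYP-D3(BJ)/def2-SVP in the gas phase. The last of the four comes out with a reaction energy of 31.6 kcal/mol in electronic energy between the minima at the two ends of the path at ωB97M-V/def2-TZVP//B3LYP-D3(BJ)/def2-SVP in the gas phase.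

Now set the barriers against the geometry's own level, in the same order. What of the dispersion term? Here, at B3LYP-D3(BJ)/def2-SVP, in electronic energy, the D3(BJ) dispersion term moves the barrier, counted from the minimum at the reactant end of the path, by 0.1 kcal/mol, which counts as about the same. Then comes the change of level: in electronic energy in the gas phase, the change from B3LYP-D3(BJ)/def2-SVP to M06-2X/def2-TZVP//B3LYP-D3(BJ)/def2-SVP raises the barrier, counted from the minimum at the reactant end of the path, by 4.9 kcal/mol. And for the last level, in electronic energy in the gas phase, the change from B3LYP-D3(BJ)/def2-SVP to ωB97M-V/def2-TZVP//B3LYP-D3(BJ)/def2-SVP raises the barrier, counted from the minimum at the reactant end of the path, by 4.5 kcal/mol.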